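Bonds to account for in `CC[C:2]([C+](OC)[CH:8]=[CH2:6])=[CH2:3]>>CC[C:2]1=C(OC)[CH+:8][CH2:6][CH2:3]1`: C6-C3 forms, C6-C8 drops to a single bond, and C2-C3 drops to a single bond. One new bond, then, and nothing broken outright: C6-C8 and C2-C3 are both double as drawn on the left and both single as drawn on the right.

As drawn, from left to right, this step is a 4 pi electrocyclic ring closure of a pentadienyl cation.

Reading the left side along its chain: C3 is a methylene end, double-bonded to C2; C2 is joined to the cationic carbon; that carbon is joined to C8; C8 is double-bonded to C6, the other methylene end. So the chain has five carbons, with the formal positive charge drawn on the middle one and a carbon-carbon double bond on either side of it.

Now what sits on those atoms. The middle carbon bears the methoxy group, attached through its oxygen. C2 bears the ethyl group and no hydrogen. C8 carries one hydrogen and no other group. C3 and C6, the two atoms that get joined, each carry two hydrogens and no substituent. The ethyl group therefore stands on the neighbour of C3, while the neighbour of C6 is the unsubstituted C8. The methoxy-bearing carbon is bonded to C2 and C8, one atom removed from each of C3 and C6.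

On the right the chain has closed on itself: C3 is bonded to C6, and the atoms run from C2 to the methoxy carbon, then C8, C6, C3 and back to C2. Counted on the drawn product, that is a five-membered ring. Its one double bond is drawn between C2 and the methoxy carbon, and the formal positive charge is drawn on C8. Note for later: the charge stands on different atoms on the two sides, the methoxy carbon on the left and C8 on the right. The ethyl group stays on C2, the methoxy group stays on its carbon, and every carbon keeps the hydrogens it had. C3 and C6 are now two adjacent methylene carbons of the ring.

Energies are electronic, at B3LYP-D3(BJ)/def2-SVP in the gas phase, counted from the minimum at the reactant end of the path; how far a bond has come means the share made of its change in Wiberg bond order between the path's two ends. 14.2 kcal/mol is the barrier, -13.7 kcal/mol the reaction energy. The saddle point has C6-C3 at 2.16 Å (bond order 0.41). The forming bond has come 39% of its way at the saddle point; the 180 steps of its class computed alike show a median of 29%, eight of ten between 21% and 43%: this step lies inside that span. Halved at the median of their reaction energies, -21.1 kcal/mol, these steps show a median of 25% at the saddle points of the more downhill half and of 38% in the other half: in this class the bonds have come less far at the saddle points of the more downhill steps; this step is of the less downhill half. Its class beside two others computed alike, in the order of their median reaction energies; each gives that median and the median of how far the bonds have come at the saddle points: a 1,3-dipolar cycloaddition of an azide to an alkyne, 154 steps: -66.5 kcal/mol, 22%; this step's class, 180 steps: -21.1 kcal/mol, 29%; a Diels-Alder reaction of an azine with an alkene, 221 steps: -6.9 kcal/mol, 42%. Within 14 points of the median of this step's class: there lie eight of ten or more of its steps, and so much a next step of the class has to allow for; less far the more downhill that next step is. At the more reliable ωB97M-V/def2-TZVP the median reaction energy for the Diels-Alder reaction of an azine with an alkene would be about -13 kcal/mol in place of -6.9 kcal/mol.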